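The forecaster saw the structures, the bonds that change, the level and the medium, and it saw no number of the calculation. The reaction as drawn is `COC(=O)[CH:9]=[N+:2]=[N-:7].c1cncc(C[C:5]#[CH:6])c1>>COC(=O)[C@H:9]1[N:2]=[N:7][CH:6]=[C:5]1Cc1cccnc1`. The step drawn here, read from left to right, is a 1,3-dipolar cycloaddition of a diazo compound to an alkyne. Partner A is `COC(=O)[CH:9]=[N+:2]=[N-:7]`, which bears N2, N7 and C9, and partner B is `[CH:6]#[C:5]Cc1cccnc1`, which bears C5 and C6.

The drawing alone tells a good deal. C9 carries the ester group and one hydrogen, N2 is the inner nitrogen of the diazo unit, and N7 is its terminal nitrogen. C6 is the terminal alkyne carbon, and C5 carries the methylene link to the pyridine ring. In the product, C9, N2, N7, C6 and C5 make up a five-membered ring, with C9 as a stereocentre bearing the ester group. C9-C5 and N7-C6 are the two new bonds. C9-N2 drops to a single bond, and both N2-N7 and C5-C6 are drawn double in the product. The drawing leaves open how high the barrier stands, how long the two new bonds are at the transition state, and what that transition state looks like.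

The forecaster mistakenly reasoned that the ester group would make C9 the electrophilic end of the dipole, though the carbon of a diazo compound is the nucleophilic end even with an ester attached. It expected the alkyl arm of the alkyne to donate only weakly, so the orbital match should be poor. Bringing the two substituted ends C9 and C5 together should push the barrier up a little further. The forecaster took C5 for the nucleophilic carbon of the alkyne, probably wrongly, as an alkyl group usually gives that role to the terminal carbon, and reasoned that C5 would reach the supposedly electrophilic C9 first. On the same premises it expected N7-C6 to trail, with nitrogen a poorer terminus and C6 less polarised. C9-C5 should therefore be clearly shorter than N7-C6 at the transition state. The forecaster pictured a central transition state.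

The calculation speaks to these questions in turn. Energies come next, and unless something else is named, an energy here is a free energy (low modes after Grimme, 1 atm) at ωB97M-V/def2-TZVP on geometries from B3LYP-D3(BJ)/def2-SVP in the gas phase and a barrier is counted from the complex of the two partners. The calculation also holds a barrier of 12.0 kcal/mol at B3LYP-D3(BJ)/def2-SVP in the gas phase, in electronic energy, above the separated molecules. The height of the step proper is a barrier of 27.6 kcal/mol at ωB97M-V/def2-TZVP//B3LYP-D3(BJ)/def2-SVP in the gas phase, in free energy (low modes after Grimme, 1 atm), above the complex of the two partners. The blind forecast of 27.0 kcal/mol for the barrier in free energy (low modes after Grimme, 1 atm) above the complex of the two partners at ωB97M-V/def2-TZVP//B3LYP-D3(BJ)/def2-SVP in the gas phase lies 0.6 kcal/mol under the calculated value and counts as a hit. Beyond the saddle point lies a reaction energy of -35.8 kcal/mol at ωB97M-V/def2-TZVP//B3LYP-D3(BJ)/def2-SVP in the gas phase, in free energy (low modes after Grimme, 1 atm), between the minima at the two ends of the path.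

Among the frontier orbitals, the gap from the HOMO of partner B to the LUMO of partner A at B3LYP-D3(BJ)/def2-SVP, 4.9 eV, is smaller than the gap from the HOMO of partner A to the LUMO of partner B at B3LYP-D3(BJ)/def2-SVP, 5.9 eV. Turning to the cost of reaching the saddle geometry, the electronic distortion energy of partner A at B3LYP-D3(BJ)/def2-SVP in the gas phase, 22.0 kcal/mol, is larger than that of partner B, 11.3 kcal/mol. Set against that cost stands an electronic interaction energy of -21.4 kcal/mol between the two distorted partners at the transition state at B3LYP-D3(BJ)/def2-SVP in the gas phase.

The path runs in one stage, through a saddle point with a single imaginary frequency of 489i cm-1. Its reacting atoms form a ring of five atoms, with the ester carbonyl s-trans. The carbon-carbon contact in this structure is a C9-C5 distance of 2.27 Å at the transition state; the forecast of 2.25 Å for C9-C5 is 0.02 Å shorter than the calculated value and counts as a hit. The carbon-nitrogen contact is an N7-C6 distance of 2.19 Å. The forecast of 2.45 Å for N7-C6 is 0.26 Å longer than the calculated value. The guess that C9-C5 would be clearly shorter than N7-C6 does not hold: N7-C6 is the shorter contact. The closed ring has a C9-C5 distance of 1.51 Å at the product end of the path and an N7-C6 distance of 1.42 Å.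

How far the bonds have come is the remaining question, and bond orders are Wiberg bond orders in the IAO basis and charges are IAO charges, at B3LYP-D3(BJ)/def2-SVP. Charge moves between the partners as well: partner A has given up 0.04 e of charge at the transition state, and partner B has taken up 0.04 e of charge at the transition state. Within the partners the saddle structure has a bond order of 1.24 for C9-N2 at the transition state, a bond order of 2.52 for C5-C6 and a bond order of 2.30 for N2-N7. Between them it has a bond order of 0.30 for C9-C5 and a bond order of 0.32 for N7-C6. On average the two forming bonds stand at 29% of their change in bond order, with a synchronicity of 0.98 at the transition state. The blind forecast that the transition state would be central does not hold: the transition state is early.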